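Which bonds change in this step, and what sits at the atoms that react?

Start with the groups in the drawing: `CN(C)c1ccc([C:7]#[C:5][CH2:6][O:9][S:4]C)cc1>>CN(C)c1ccc([C:7]([S@:4](C)=[O:9])=[C:5]=[CH2:6])cc1`. On the left, C7 carries a benzene ring with a dimethylamino group at the para position, and a triple bond joins C7 to C5. Next to C5 stands C6, a methylene carbon that carries O9. O9 is bonded to S4, and S4 holds a methyl group.

The step drawn here, read from left to right, is a [2,3]-sigmatropic rearrangement of a propargylic sulfenate to an allenyl sulfoxide.

Now read along the reacting atoms of the reactant: S4, O9, C6, C5 and C7 make an open chain, with S4 at one end and C7 at the other. At the transition state these five atoms form a ring. On the product side there is one new bond: C7-S4 forms, joining the sulfur to the carbon that bears the benzene ring. One bond is gone: C6-O9 breaks, and O9 is then bonded to S4 alone. O9-S4 rises to a double bond. C5-C6 rises to a double bond as well. C7-C5 is drawn triple in the reactant and double in the product. C7, C5 and C6 make up the allene of the product, with C6 as its methylene end. At the other end of the allene, C7 bears the benzene ring and the sulfur. In the product, S4 bears the methyl group, O9 and C7, and the drawing gives it a defined configuration, which S4 of the reactant does not have.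

Each reaction energy is taken between the reactant and the product, each at its lowest located minimum; the comparison is of electronic energies in the gas phase; both levels are run on one set of geometries, from B3LYP-D3(BJ)/def2-SVP. This step's reaction energy is 8.2 kcal/mol at B3LYP-D3(BJ)/def2-SVP and -0.9 kcal/mol at ωB97M-V/def2-TZVP: a shift of -9.1 kcal/mol; so the reaction energy changes sign with the level. Over 89 counted steps of this class, the same change of level shifts the reaction energy by -7.8 kcal/mol in the median, by -9.2 kcal/mol to -6.7 kcal/mol in eight of ten; this step, one of those counted, lies inside that span. Given a further step of the class, take 7.8 kcal/mol off the value at B3LYP-D3(BJ)/def2-SVP, and the result estimates its reaction energy at ωB97M-V/def2-TZVP, usually to within 1.4 kcal/mol (how far the span above reaches from its median); the margin is on the shift between the two levels alone, not on how accurate either level is. Applied to this step, the rule turns 8.2 kcal/mol into 0.4 kcal/mol (less 7.8 kcal/mol); the calculation at ωB97M-V/def2-TZVP has -0.9 kcal/mol; the difference, 1.3 kcal/mol, is inside the margin.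

How often such an estimate holds was counted on some computed cases of the class; for further cases it may hold less often.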